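The problem as it is set concerns the rearrangement `C([CH:3]=[CH2:9])[CH:4]1C/[C:6]1=[N:5]/[H]>>C1[CH:3]([CH3:9])[CH:4]1C[C:6]#[N:5]`, in which one molecule gives one molecule. How high is the barrier, and how do the two bonds to the migrating hydrogen H5 compare at the transition state? As to convention, energies are given in electronic energy at B3LYP-D3/TZVP in the gas phase, unless something else is named, and a barrier is counted from the reactant as the data set optimised it on its own. Bond orders and charges are ours, at B3LYP-D3(BJ)/def2-SVP on the geometries of the RGD1 data set; the energies are that set's own, at B3LYP-D3/TZVP; the set assigned the saddle point to this reaction with a trained classifier, and it reports no path followed from it at a DFT level.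

The solution begins with the drawn structures. The reactant `[H]/[N:5]=[C:6]1/C[CH:4]1C[CH:3]=[CH2:9]` holds a three-membered ring in which C4 is bonded to C6, and C6 bears the imine nitrogen N5 with its hydrogen H5. C4 also bears a chain that closes with the alkene carbons C3 and C9. The product `[CH3:9][CH:3]1C[CH:4]1C[C:6]#[N:5]` holds a different three-membered ring, one that contains both C3 and C4, with a methyl group at C9 and a cyano group at C6. Four bonds are therefore made or unmade between the two pictures. C9-H5 forms and C4-C3 forms. N5-H5 breaks and C4-C6 breaks. In the drawn structures C3-C9 drops to a single bond and C6-N5 rises to a triple bond. The reacting atoms H5, N5, C6, C4, C3 and C9 form a ring of six atoms at the transition state.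

What remains to be decided is how costly such a ring is and what it looks like. The forecaster reasoned that opening the imine-bearing ring and gaining a cyano group would help the step. It reasoned also that building a new three-membered ring would take some of that gain back, and that it would distort the cyclic arrangement. The forecaster judged the shift of a hydrogen from nitrogen to carbon to be costly in itself, and from this balance it expected a barrier that could be surmounted. For the geometry, the forecaster pictured a stretched bond between N5 and H5. It expected the new carbon-carbon contact to remain long, because it thought that the closure of the new ring would come behind the hydrogen shift and the ring opening.

For the height, the calculation gives a barrier in electronic energy at B3LYP-D3/TZVP in the gas phase (above the reactant as the data set optimised it on its own) that comes to 48.3 kcal/mol. On the barrier: the blind forecast of 35.0 kcal/mol for the barrier in electronic energy at B3LYP-D3/TZVP in the gas phase (above the reactant as the data set optimised it on its own) came out 13.3 kcal/mol too low. For the balance of the two sides the calculation gives a -31.7 kcal/mol reaction energy in electronic energy at B3LYP-D3/TZVP in the gas phase (between the molecules of the two sides, each as the data set optimised it on its own). The back reaction accordingly faces a reverse barrier of 80.0 kcal/mol in electronic energy at B3LYP-D3/TZVP in the gas phase (above the product as the data set optimised it on its own).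

The geometry comes next. The calculated saddle point shows 1.56 Å for C9-H5 and 2.20 Å for C4-C3 and 1.18 Å for N5-H5 and 2.44 Å for C4-C6 at the transition state. On the new ring bond: the forecast of 2.20 Å for C4-C3 came out exactly right, which counts as a hit. On the bond from nitrogen to hydrogen: the forecast of 1.30 Å for N5-H5 came out 0.12 Å too long, which counts as a hit.

Distances of different kinds of bond are awkward to set side by side, and bond orders serve that purpose; by bond order is meant the Wiberg bond order in the IAO basis, by charge the IAO charge, at B3LYP-D3(BJ)/def2-SVP on the data set's geometries. For the bonds to the hydrogen, the calculation finds that N5-H5 stands at 35% of its change in bond order at the transition state, and C9-H5 stands at 30% of its change in bond order. For the old ring bond it finds that C4-C6 stands at 71% of its change in bond order, and at the transition state, C4-C6 is further along than N5-H5. Over the whole set, the four forming and breaking bonds have made 43% of their change in bond order on average at the transition state, and this is a central transition state.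

In short: a barrier of 48.3 kcal/mol in electronic energy at B3LYP-D3/TZVP in the gas phase (above the reactant as the data set optimised it on its own); N5-H5 and C9-H5 equally far along at the transition state.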